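The 3-fluorophenyl member: `Fc1cccc([C:6](c2cccc(F)c2)=[O+:8][O-:2])c1.[OH2:4]>>Fc1cccc([C:6](c2cccc(F)c2)([O:8][OH:2])[OH:4])c1`. The 3-cyanophenyl member: `N#Cc1cccc([C:6](c2cccc(C#N)c2)=[O+:8][O-:2])c1.[OH2:4]>>N#Cc1cccc([C:6](c2cccc(C#N)c2)([O:8][OH:2])[OH:4])c1`.

The pair shown is made of two reactions of a single class: from left to right as drawn, an addition of the O-H bond of a single water or alcohol molecule across a carbonyl oxide, computed in the gas phase each time.

One change separates the two drawings: where each aryl ring of the 3-fluorophenyl member carries a fluorine atom, each aryl ring of the 3-cyanophenyl member carries a cyano group. Each molecule has two such rings, so the swap occurs twice per molecule.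

Left-hand side, both members: two separate molecules. One is the carbonyl oxide, where C6 carries the two aryl rings and a double bond to O8. O8 has a positive formal charge and is bonded to O2, the terminal oxygen, which has a negative formal charge. The other molecule is water, with O4 bonded to H4 and to a second hydrogen.

Right-hand side, both members: one molecule with no formal charges. C6 has four single bonds, to the two rings, to O4 and to O8. O4 keeps one hydrogen as a hydroxyl group, and O2 now ends in H4.

Two bonds form, C6-O4 and O2-H4. O4-H4 breaks. C6-O8 drops to a single bond.

C6 is the reacting atom that bears the rings, and the ring carbon bonded to C6 stands next to it. The fluorine atom or cyano group sits further off, on the ring carbon meta to that one, at this same place on both sides of each reaction.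

Lower means more negative or less positive, and a lower member is named only where the two differ by more than 1.0 kcal/mol; for both members the reaction energy is taken between the separate, relaxed molecules of the two sides, right-hand side less left-hand side; what is compared throughout is the reaction energy at B3LYP-D3(BJ)/def2-SVP in the gas phase; the structures of reactants and products were optimised once, at B3LYP-D3(BJ)/def2-SVP, and their harmonic frequencies come from that level too; each free energy is that of ideal gases at 1 atm and 298.15 K; both reactions join two molecules into one; the entropy lost with the free motion of two molecules enters only the free energy, with a plus sign.

In electronic energy the 3-fluorophenyl member shows a reaction energy of -41.6 kcal/mol, the 3-cyanophenyl member one of -43.2 kcal/mol; the difference comes to 1.6 kcal/mol, and the lower value belongs to the 3-cyanophenyl member.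

For the reaction energy in free energy the calculation returns -28.7 kcal/mol for the 3-fluorophenyl member and -30.0 kcal/mol for the 3-cyanophenyl member; the 3-cyanophenyl member's reaction energy is the lower of the two, by 1.3 kcal/mol.

Subtracting the 3-fluorophenyl member's reaction energy from the 3-cyanophenyl member's gives the energy of a formal exchange: the 3-cyanophenyl member's reaction forwards, the 3-fluorophenyl member's backwards.

Between electronic energy and free energy the shifts in reaction energy are +12.9 kcal/mol for the 3-fluorophenyl member, +13.2 kcal/mol for the 3-cyanophenyl member; with its sign, the difference is -1.6 kcal/mol before and -1.3 kcal/mol after the change, 0.3 kcal/mol apart.

In this class, where 132 pairs of 95 reactions are counted, 0.7 kcal/mol is the median size of a difference's change, 15.4 kcal/mol that of a reaction energy's shift; in eight pairs out of ten the change is 1.6 kcal/mol or less; a lower member is named in electronic energy in 87 pairs; in free energy that member stays lower in 79, gives way in 1, and the call is too close in 7; this pair is part of that count.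

On a further pair from this class, take the difference in free energy to be its value in electronic energy: within 1.6 kcal/mol of that value eight times out of ten; of the 87 ranked pairs the ranking survives in 79; the 0.7 kcal/mol of a difference compares with 15.4 kcal/mol for a reaction energy on its own: at least double; the 1.6 kcal/mol reflects how the differences scatter, not how accurate the harmonic treatment is.

This pair's own difference changes by 0.3 kcal/mol between the two settings, within the rule's 1.6 kcal/mol; and the 3-cyanophenyl member keeps the lower reaction energy from electronic energy to free energy.

How often such an estimate holds was counted on some computed cases of the class; for further cases it may hold less often.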